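`COC(=O)C[n:5]1[n:4][c:7](-c2ccccc2)[o:8][c:2]1=O`

How far, and which way, is the barrier of the step below corrected, and what margin belongs on a further reaction of its class? On the ring of the reactant, N5 bears a methylene group that carries a methyl ester, C7 bears a phenyl group, and C2 bears a carbonyl oxygen outside the ring, while N4 and O8 bear no substituent. As drawn, the reaction is `COC(=O)C[n:5]1[n:4][c:7](-c2ccccc2)[o:8][c:2]1=O>>COC(=O)C[N-:5][N+:4]#[C:7]c1ccccc1.O=[C:2]=[O:8]`. The step drawn here, read from left to right, is a loss of carbon dioxide from a 1,3,4-oxadiazol-2(3H)-one to a nitrile imine.

The reactant `COC(=O)C[n:5]1[n:4][c:7](-c2ccccc2)[o:8][c:2]1=O` is one neutral molecule with a five-membered ring made of two nitrogens, two carbons and one oxygen. N4 and N5 are bonded to each other, C2 stands between N5 and O8, and C7 stands between N4 and O8. O8 is the one ring atom joined to both ring carbons, and no ring atom carries hydrogen. Two bonds break: C7-O8 and N5-C2. These two breaks divide the ring into two fragments, one made of C2, O8 and the carbonyl oxygen, the other made of N5, N4 and C7 with their substituents. The fragment with C2 is carbon dioxide `O=[C:2]=[O:8]`: C2-O8 rises to a double bond, and C2 now bears two doubly bonded oxygens and no nitrogen. The other fragment is the nitrile imine `COC(=O)C[N-:5][N+:4]#[C:7]c1ccccc1`: C7-N4 rises to a triple bond, N4 bears a positive formal charge, and N5, now with two bonds, bears a negative formal charge. C7 keeps its phenyl group and N5 its methylene group, and the ester group is drawn the same on both sides.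

B3LYP-D3(BJ)/def2-SVP for energies, geometries and harmonic frequencies alike, an ideal gas at 298.15 K and 1 atm; in this class one molecule passes through the saddle point, and barriers count from the reactant at its lowest located minimum. The Gibbs free energy of activation is the electronic barrier plus the changes in zero-point energy and thermal enthalpy, plus the entropy term, which is minus the temperature times the change in entropy. A correction of -4.3 kcal/mol leads from 52.8 kcal/mol in electronic energy to 48.5 kcal/mol in free energy. By itself the entropy term is -1.9 kcal/mol: on one molecule's way to the saddle point, translation and nearly all rotation stay as they were. 83 reactions of the class are counted: their median correction is -5.0 kcal/mol, and four of five run from -5.7 kcal/mol to -4.2 kcal/mol; here it lies inside that range. A margin of 0.8 kcal/mol around the electronic barrier less 5.0 kcal/mol took in at least four in five of these reactions: keep it for a further reaction. Here: 47.8 kcal/mol with the median correction, 48.5 kcal/mol by the calculation: 0.7 kcal/mol apart, inside the margin.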